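The groups on the reacting atoms can be read directly from the drawing: `C[B@@H-:7](C1OCCO1)[N+:6](C)=[CH2:1]>>C[B:7](C1OCCO1)[N:6](C)[CH3:1]`. On the left, B7 bears four substituents: a methyl group, the hydrogen H7, the nitrogen N6, and a ring carbon that stands between two oxygen atoms. That ring has five atoms, two oxygens and three carbons, and a two-carbon chain links the oxygens. N6 carries a methyl group of its own and is joined by a double bond to C1, a terminal methylene carbon with two hydrogens and no other substituent. The drawing places a formal negative charge on B7 and a formal positive charge on N6, and these two charged atoms are directly bonded. H7 and C1 each lie one bond from this pair, H7 on the boron side and C1 on the nitrogen side. In this step H7 passes from boron to carbon: B7-H7 breaks, H7-C1 forms, and C1-N6 drops to a single bond. In the product C1 is a methyl carbon, N6 bears two methyl groups, B7 bears three substituents, and neither atom carries a formal charge.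

A card (the numbers of one class's reactions, counted together) of this reaction's class rests on 57 reactions that we have computed ourselves; each is, as drawn, a hydride shift from boron to carbon in the Lewis adduct of a borane and an imine; all of them start from the adduct of borane, dimethylborane, or another borane with a hydrogen on boron, and the N-methylimine of cyclobutanone, an imine of formaldehyde, an imine of acetone, or an N-methyl ketimine with two identical carbon groups on the imine carbon, and have their barrier counted from that adduct, not from the free reactants. Energies are electronic energies at ωB97M-V/def2-TZVP//B3LYP-D3(BJ)/def2-SVP in the gas phase; a barrier counts from the minimum at the reactant end of the path. Half of the card's barriers lie under 25.1 kcal/mol, half over it; the middle eight tenths reach from 20.9 kcal/mol to 28.8 kcal/mol. With each member left out in turn, the median of the others misses its barrier by 2.6 kcal/mol on the mean and comes within two kcal/mol for 49% of them. Left out in its turn, this reaction is given 25.0 kcal/mol. This reaction's barrier from the calculation itself is 31.8 kcal/mol. This reaction's barrier falls over the upper end of the span of eight of ten of the card's barriers. The estimate came out 6.8 kcal/mol too low, a miss larger than the card's mean error of 2.6 kcal/mol. At the saddle point, for H7-C1 the card's middle eight tenths run from 1.88 Å to 1.99 Å, the card's estimate is 1.93 Å, the calculated length 1.89 Å; for B7-H7 the card's middle eight tenths run from 1.25 Å to 1.27 Å, the card's estimate is 1.26 Å, the calculated length 1.27 Å.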